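Start with what the drawing gives you: `c1n[cH:5][n:4][n:7][cH:9]1.c1ccc(CC[C:2]#[CH:8])cc1>>c1ccc(CC[c:2]2[cH:5]nc[cH:9][cH:8]2)cc1.[N:7]#[N:4]`. On the left stands a six-membered ring with three nitrogen atoms. C5 carries one hydrogen and sits between N4 and the ring nitrogen that has no label. C9 also carries one hydrogen, and its neighbours are N7 and an unlabelled ring carbon. N4 and N7 are bonded to each other. What about the partner? Its triple bond joins C8, which carries a hydrogen, to C2, which carries a chain of two methylene groups ending in a phenyl ring.

Which bonds must change? C9-C8 forms and C5-C2 forms, while C9-N7 breaks and N4-C5 breaks. The ring on the right is six-membered and holds one nitrogen atom. How high is the saddle point on the way there, and how far does that number move with the kind of energy, the level and the medium?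

The step drawn here, read from left to right, is a Diels-Alder reaction of a triazine or pyridazine with an alkyne in which dinitrogen leaves in the same kinetic step. From the saddle point the path followed at this level leads down to the aromatic ring and dinitrogen and passes the bicyclic adduct's geometry without stopping at a minimum.

Now for the height. Here, energies are given in electronic energy at ωB97M-V/def2-TZVP//B3LYP-D3(BJ)/def2-SVP in the gas phase and a barrier is counted from the separated molecules, unless something else is named. For this saddle point the calculation gives a barrier of 21.5 kcal/mol in electronic energy above the separated molecules at ωB97M-V/def2-TZVP//B3LYP-D3(BJ)/def2-SVP in the gas phase. What happens as you go through the kinds of energy? Next comes a barrier of 22.6 kcal/mol in electronic energy with zero-point energy above the separated molecules at ωB97M-V/def2-TZVP//B3LYP-D3(BJ)/def2-SVP in the gas phase. Then you reach a barrier of 21.9 kcal/mol in enthalpy above the separated molecules at ωB97M-V/def2-TZVP//B3LYP-D3(BJ)/def2-SVP in the gas phase. And free energy? The harmonic treatment gives a barrier of 35.9 kcal/mol in free energy (harmonic, 1 atm) above the separated molecules at ωB97M-V/def2-TZVP//B3LYP-D3(BJ)/def2-SVP in the gas phase. Treating the low modes after Grimme gives a barrier of 36.6 kcal/mol in free energy (low modes after Grimme, 1 atm) above the separated molecules at ωB97M-V/def2-TZVP//B3LYP-D3(BJ)/def2-SVP in the gas phase.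

A standard state for dissolved molecules is the fixed concentration at which each species is taken to be present when its free energy is quoted. On that footing, the harmonic treatment gives a barrier of 34.0 kcal/mol in free energy (harmonic, 1 M) above the separated molecules at ωB97M-V/def2-TZVP//B3LYP-D3(BJ)/def2-SVP in the gas phase. The low-mode treatment gives a barrier of 34.7 kcal/mol in free energy (low modes after Grimme, 1 M) above the separated molecules at ωB97M-V/def2-TZVP//B3LYP-D3(BJ)/def2-SVP in the gas phase.

What about the level of theory? Keeping the structures of the saddle point and of the minima on both sides as B3LYP-D3(BJ)/def2-SVP gave them, the barrier in electronic energy above the separated molecules in the gas phase is 17.2 kcal/mol at B3LYP-D3(BJ)/def2-SVP, 20.8 kcal/mol at B3LYP-D3(BJ)/def2-TZVP, 21.8 kcal/mol at M06-2X/def2-TZVP, 17.0 kcal/mol at PBE0-D3(BJ)/def2-TZVP and 21.5 kcal/mol at ωB97M-V/def2-TZVP. How far does each of these sit from the value at the geometry's own level? Set against B3LYP-D3(BJ)/def2-SVP, B3LYP-D3(BJ)/def2-TZVP//B3LYP-D3(BJ)/def2-SVP raises the barrier, counted from the separated molecules, by 3.6 kcal/mol; both barriers are in electronic energy in the gas phase. Next, set against B3LYP-D3(BJ)/def2-SVP, M06-2X/def2-TZVP//B3LYP-D3(BJ)/def2-SVP raises the barrier, counted from the separated molecules, by 4.6 kcal/mol; both barriers are in electronic energy in the gas phase. Finally, set against B3LYP-D3(BJ)/def2-SVP, PBE0-D3(BJ)/def2-TZVP//B3LYP-D3(BJ)/def2-SVP moves the barrier, counted from the separated molecules, by 0.2 kcal/mol: the two values count as about the same; both barriers are in electronic energy in the gas phase.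

And the medium? Going from the gas phase to a conductor-like polarizable continuum model of acetonitrile at B3LYP-D3(BJ)/def2-SVP, in electronic energy, raises the barrier, counted from the separated molecules, by 1.6 kcal/mol. Beside that, going from the gas phase to the SMD (solvation model based on density) continuum model of acetonitrile at B3LYP-D3(BJ)/def2-SVP, in electronic energy, raises the barrier, counted from the separated molecules, by 2.6 kcal/mol. Turning to the other solvent, going from the gas phase to a conductor-like polarizable continuum model of toluene at B3LYP-D3(BJ)/def2-SVP, in electronic energy, moves the barrier, counted from the separated molecules, by 0.9 kcal/mol: the two values count as about the same. Lastly, going from the gas phase to the SMD (solvation model based on density) continuum model of toluene at B3LYP-D3(BJ)/def2-SVP, in electronic energy, raises the barrier, counted from the separated molecules, by 2.6 kcal/mol.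

Where does the step lead? The step has a -98.7 kcal/mol reaction energy in electronic energy between the minima at the two ends of the path at ωB97M-V/def2-TZVP//B3LYP-D3(BJ)/def2-SVP in the gas phase. It also has a -95.8 kcal/mol reaction energy in electronic energy between the minima at the two ends of the path at B3LYP-D3(BJ)/def2-SVP in the gas phase.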